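`C[N+:8](C)([CH2-:2])[CH2:1][CH2:5]CC#N`

Which of the bonds H5-C2, H5-C5 and C1-N8 have to be made and which broken in the step `C[N+:8](C)([CH2-:2])[CH2:1][CH2:5]CC#N>>C[N:8](C)[CH3:2].N#CC[CH:5]=[CH2:1]`? The step drawn here, read from left to right, is an alpha',beta elimination of a free ammonium ylide over five centres, the ylide carbon taking the beta hydrogen, giving an alkene and a tertiary amine. The new bond is H5-C2; H5-C5 and C1-N8 are lost, and C5-C1 rises to a double bond. The reactant `[CH2-:2][N+:8](C)(C)[CH2:1][CH2:5]CC#N` is one molecule with a net charge of zero: N8 bears the formal positive charge, and C2, a methylene end joined to N8, bears the formal negative charge. C1 is the methylene carbon of the chain on N8, and C5, the next carbon along that chain, carries H5 and a cyanomethyl group. The product side holds two separate molecules, neither with a formal charge. `C[N:8](C)[CH3:2]` is the tertiary amine, in which C2 is a methyl carbon holding the former H5. `[CH2:1]=[CH:5]CC#N` is the alkene, with C1 as its terminal methylene carbon and the cyano group on the carbon next to C5. Everything here is at B3LYP-D3(BJ)/def2-SVP in the gas phase, the geometries and harmonic frequencies too; a reaction energy here is the product side's energy less the reactant side's, taken between the separate, relaxed molecules of the two sides; throughout this class one molecule becomes two; each species counts as an ideal gas at 1 atm, 298.15 K. In electronic energy the reaction energy is -38.3 kcal/mol, in free energy -53.3 kcal/mol: this step's correction comes to -15.0 kcal/mol. By itself the entropy term is -12.8 kcal/mol: each of the two products has translation and rotation of its own, where the one reactant had a single share; beside the entropy term stands -2.2 kcal/mol of zero-point energy and thermal enthalpy. Over 8,144 computed steps of every class in which one molecule becomes two (up to 24 non-hydrogen atoms), the middle one of the corrections is -15.1 kcal/mol; four in five stay between -17.1 kcal/mol and -13.3 kcal/mol; for a step whose class is not counted, that gives: electronic reaction energy less 15.1 kcal/mol, margin 2.0 kcal/mol. The margin is too narrow for some kinds of splitting, though, which take off about 18 kcal/mol. Among 34 counted steps of this class the median correction is -14.8 kcal/mol; -15.4 kcal/mol to -14.6 kcal/mol holds four in five; this step's own correction lies inside that range. For a further step of the class: take 14.8 kcal/mol off its electronic reaction energy to obtain the one in free energy; margin 0.6 kcal/mol, as far as that range reaches from the median; both margins are on the correction between the two kinds of energy, neither on the level's own error. Worked on this step, the rule by the count of molecules gives -53.4 kcal/mol; computed: -53.3 kcal/mol; 0.1 kcal/mol apart, inside the count's margin of 2.0 kcal/mol. The class's rule, worked likewise: -38.3 kcal/mol less 14.8 kcal/mol gives -53.1 kcal/mol, 0.2 kcal/mol from the computed -53.3 kcal/mol, inside the class's margin of 0.6 kcal/mol; of the two the rule by the count of molecules lands nearer.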